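In `C[C:4](/[C:2](O)=[CH:9]\N)=[C:8](/C)N>>C[C:4]12[C:2](O)([CH:9]1N)[C:8]2(C)N`, C2-C8 and C4-C9 have to be made, while C2-C9 and C4-C8 each drop to a single bond. Two carbon-carbon bonds form and two carbon-carbon double bonds become single bonds: this step and the other members of its class, steps that start from one molecule, taken from a public data set and computed anew, share this pattern of bonds. In the steps of one class the same bonds change and the same ones share an atom; the members have at most 9 non-hydrogen atoms. The reactant is one open-chain diene, and its four reacting carbons run in the order C8, C4, C2, C9, with a single bond between the two inner atoms, C4 and C2. C8, at one end of this chain, bears a methyl group and an amino group. Its neighbour C4 bears a methyl group. C2 bears a hydroxyl group. C9, at the other end, bears an amino group and one hydrogen. Each new bond joins an end atom of the chain to the inner atom that lies two positions along it: C8 to C2, and C9 to C4. The product holds two three-membered rings, one of C2, C4 and C9 and the other of C2, C4 and C8, with C2 and C4 common to both. C2 now bears its hydroxyl group and three ring carbons, and C4 bears its methyl group and three ring carbons, while C8 and C9 are each bonded to two ring carbons. On geometries from B3LYP-D3(BJ)/def2-SVP throughout: electronic energies in the gas phase, with barriers from the minimum at the reactant end of the path. The barrier of this step: 68.2 kcal/mol at B3LYP/def2-SVP; 67.9 kcal/mol at B3LYP-D3(BJ)/def2-SVP; the move, -0.3 kcal/mol. For that change the class's median is -0.3 kcal/mol over 53 steps computed alike; eight of ten lie between -1.6 kcal/mol and +0.1 kcal/mol; this step lies inside that span. The class's median move is small, -0.3 kcal/mol, so it is the allowance that counts; the barrier at B3LYP-D3(BJ)/def2-SVP of a next step computed alike is estimated by its barrier at B3LYP/def2-SVP with the class's median added, give or take 1.3 kcal/mol: of the steps counted, eight of ten or more bear that out. This step's own barriers, 68.2 kcal/mol at B3LYP/def2-SVP and 67.9 kcal/mol at B3LYP-D3(BJ)/def2-SVP, differ by 0.3 kcal/mol; adding the median gives 67.9 kcal/mol and leaves 0.0 kcal/mol: within the allowance. The 53 steps counted include this step.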